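The bonds to be broken in `O=[c:8]1[o:6][c:1](-c2ccccc2)[n:2][n:4]1-c1ccco1>>O=[C:8]=[O:6].c1ccc([C:1]#[N+:2][N-:4]c2ccco2)cc1` are C1-O6 and N4-C8, and no bond is made between atoms that start apart. As drawn, from left to right, this step is a loss of carbon dioxide from a 1,3,4-oxadiazol-2(3H)-one to a nitrile imine.

The starting material, `O=[c:8]1[o:6][c:1](-c2ccccc2)[n:2][n:4]1-c1ccco1`, is a five-membered ring of C8, O6, C1, N2 and N4. C8 is the carbonyl carbon of the ring: it carries an oxygen outside the ring and sits between O6 and N4. C1 sits between O6 and N2 and carries a phenyl group. N4 sits between N2 and C8 and carries a furan ring, joined through the furan carbon next to the furan oxygen. N2 has no substituent beyond its two ring neighbours. Drawn with localised bonds, the ring has a double bond between C1 and N2.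

Cutting C1-O6 and N4-C8 opens the ring at two places, and it comes apart into two molecules. One is carbon dioxide, `O=[C:8]=[O:6]`: C8-O6 rises to a double bond, and C8 now bears two doubly bonded oxygens, O6 and the oxygen that stood outside the ring. The other is the open chain `[C:1](#[N+:2][N-:4]c1ccco1)c1ccccc1`. In it, C1-N2 is drawn as a triple bond, N2 bears a positive formal charge and N4 a negative one, with the phenyl group still on C1 and the furan ring still on N4. The nitrogen-nitrogen bond stays in place, drawn single on both sides of the arrow.

Gas phase, electronic energies, barriers from the reactant at its lowest located minimum; the geometries come from B3LYP-D3(BJ)/def2-SVP. This step's barrier reads 50.7 kcal/mol at B3LYP-D3(BJ)/def2-SVP and 47.9 kcal/mol at B3LYP-D3(BJ)/def2-TZVP, a move by -2.8 kcal/mol. In its class, 54 steps computed alike, the same change comes to -2.6 kcal/mol in the median and to between -3.3 kcal/mol and -2.5 kcal/mol in eight of ten: this step lies inside that span. A next step of this class computed alike: its barrier at B3LYP-D3(BJ)/def2-SVP plus the class's median, give or take 0.7 kcal/mol, is what to expect at B3LYP-D3(BJ)/def2-TZVP: it held in eight of ten or more of these steps. For this step the sum is 48.1 kcal/mol and the barrier at B3LYP-D3(BJ)/def2-TZVP 47.9 kcal/mol: 0.2 kcal/mol apart, within the allowance; taken as it is, the barrier at B3LYP-D3(BJ)/def2-SVP misses that at B3LYP-D3(BJ)/def2-TZVP by 2.8 kcal/mol; this step is itself among the 54 steps counted. This step's barrier is better taken from ωB97M-V/def2-TZVP, which on the same geometries gives 57.8 kcal/mol.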